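`COC[C@H](C)[CH:7]=[O+:9][BH3-:6]`

A: H6-C7 forms and B6-H6 breaks in this reaction: `COC[C@H](C)[CH:7]=[O+:9][BH3-:6]>>COC[C@H](C)[CH2:7][O:9][BH2:6]`.

B: Name the step as drawn, then.

A: As drawn, from left to right, this step is a hydride shift from boron to carbon in the Lewis adduct of a borane and a carbonyl compound.

B: Walk me through the left-hand structure, atom by atom.

A: C7 carries one hydrogen and is double-bonded to O9, which bears a formal plus charge. O9 is joined to B6, which bears a formal minus charge and holds three hydrogens, H6 among them. On its other side C7 is joined to a stereocentre that carries a methyl group and a methoxymethyl group.

B: So the plus charge and the minus charge stand on neighbouring atoms, O9 and B6. Now the right-hand side.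

A: The former H6 sits on C7, which holds two hydrogens there. C7-O9 drops to a single bond, and both formal charges are gone. B6 stays bonded to O9 and keeps two hydrogens.

B: The methoxy oxygen and the methyl group carry no labels, and the drawing changes no bond at either of them.

A: Right. H6-C7 and B6-H6 share H6, and C7 and B6 are each bonded to O9. H6 crosses between two atoms linked through that oxygen.

B: Set the footing for the numbers, then.

A: What follows is electronic energy at B3LYP-D3(BJ)/def2-SVP in the gas phase wherever nothing else is named, with each barrier counted from the minimum at the reactant end of the path. Likewise, bond orders are Wiberg bond orders in the IAO basis and charges are IAO charges.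

B: How high is the barrier for taking H6 from B6 to C7?

A: The calculation finds a barrier in electronic energy above the minimum at the reactant end of the path at B3LYP-D3(BJ)/def2-SVP in the gas phase that comes to 14.8 kcal/mol. Beside it stands a barrier in electronic energy above the minimum at the reactant end of the path at ωB97M-V/def2-TZVP//B3LYP-D3(BJ)/def2-SVP in the gas phase that comes to 13.2 kcal/mol.

B: Where does the transition state lie?

A: The transition state lies at 1% of the stretch of the path in which the bonds change.

B: How far have H6-C7 and B6-H6 changed in bond order at that saddle point?

A: The two forming and breaking bonds have made 6% of their change in bond order at the transition state, on average: by that measure (under 40% early, over 60% late) it is early; where it lies on the way, in per cent of the stretch, is another measure. The path runs in one stage.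

B: Look at H6-C7 and B6-H6 now.

A: At 23% of the stretch of the path in which the bonds change the electronic energy at B3LYP-D3(BJ)/def2-SVP in the gas phase is 12.9 kcal/mol above the minimum at the reactant end of the path, with H6-C7 at 1.80 Å (bond order 0.18), B6-H6 at 1.29 Å (0.71).

B: Keep your eye on H6, between C7 and B6, toward the close of the stretch.

A: At 99% of that stretch the energy is -13.8 kcal/mol, with H6-C7 at 1.12 Å (bond order 0.88), B6-H6 at 2.01 Å (0.04). The point at 99% of that stretch is not the path's end: its energy stands 23.9 kcal/mol above the minimum at the product end of the path. Overall, the step has a reaction energy in electronic energy between the minima at the two ends of the path at B3LYP-D3(BJ)/def2-SVP in the gas phase that comes to -37.7 kcal/mol.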